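Start with what sits on the reacting atoms of `O=[C:5]1[C@@H:2]2[C@H](c3nccs3)C[C@@H:1]([CH:6]=[CH:9]2)[O:8]1`. C5 is a carbonyl carbon of a lactone, bonded to O8 and to C2. O8 is in turn bonded to C1. C1 and C2 are the two bridgeheads. C1 carries C6 and C2 carries C9, and a double bond joins C6 to C9. C2 stands beside the carbon bearing the thiazolyl group, and C1 stands beside a methylene group.

Now the step as drawn: `O=[C:5]1[C@@H:2]2[C@H](c3nccs3)C[C@@H:1]([CH:6]=[CH:9]2)[O:8]1>>O=[C:5]=[O:8].c1csc([C@@H]2C[CH:1]=[CH:6][CH:9]=[CH:2]2)n1`. The step drawn here, read from left to right, is a retro-Diels-Alder loss of carbon dioxide from the bicyclic adduct of a 2-pyrone and an alkene.

Which bonds change? C2-C5 breaks and C1-O8 breaks in the same step. C6-C9 drops to a single bond, C2-C9 and C6-C1 each rise to a double bond, and O8-C5 rises to a double bond too. C5 leaves with its two oxygens as `O=C=O`, and the rest remains as `C1=CC[C@@H](c2nccs2)C=C1`.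

What should you expect from these structures alone? The forecaster reasoned that both sigma bonds must stretch before the new pi bonds can compensate, and it guessed the height of the barrier from that. The ester alkoxy bond C1-O8 should be the weaker of the two, with partial carbocation character developing at C1. The forecaster thought that C2-C5 is stronger and would be helped only once the fragment can leave. C1-O8 should therefore lengthen first on a path with a single transition state and no intermediate. The forecaster reasoned that the forward addition would have an early transition state, so the step as drawn should have a late one.

Now to the path itself. Here the level is B3LYP-D3(BJ)/def2-SVP in the gas phase, energies are told in electronic energy and a barrier is measured from the minimum at the reactant end of the path, save where something else is named. Charges are IAO charges and bond orders are Wiberg bond orders in the IAO basis.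

Look at C2-C5 and C1-O8. 3% into the stretch of the path in which the bonds change, the electronic energy at B3LYP-D3(BJ)/def2-SVP in the gas phase stands at 7.5 kcal/mol above the minimum at the reactant end of the path; C2-C5 is 1.53 Å long (bond order 0.92), C1-O8 is 1.63 Å long (0.81).

Now take C2-C5 and C1-O8 again, near the top of the climb. 51% into that stretch the energy stands at 32.0 kcal/mol; C2-C5 is 1.77 Å long (bond order 0.61), C1-O8 is 2.18 Å long (0.28). The path goes on beyond the point at 51% of that stretch: the energy there is still 41.8 kcal/mol above the minimum at the product end of the path. The step comes with a -9.8 kcal/mol reaction energy in electronic energy between the minima at the two ends of the path at B3LYP-D3(BJ)/def2-SVP in the gas phase.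

How high is the barrier? The calculation gives a 38.8 kcal/mol barrier in electronic energy above the minimum at the reactant end of the path at ωB97M-V/def2-TZVP//B3LYP-D3(BJ)/def2-SVP in the gas phase. Beside it stands a 32.0 kcal/mol barrier in electronic energy above the minimum at the reactant end of the path at B3LYP-D3(BJ)/def2-SVP in the gas phase. The blind forecast of 32.0 kcal/mol for the barrier in electronic energy above the minimum at the reactant end of the path at B3LYP-D3(BJ)/def2-SVP in the gas phase was exactly right, which counts as a hit.

Where does the transition state lie? The transition state lies at 52% of the stretch of the path in which the bonds change. The blind forecast that the transition state would be late does not hold: early or late is judged here by the bond orders: on average the two breaking bonds have come 54% of their way at the transition state (early under 40%, late over 60%), which makes it central; the place on the way, in per cent of the stretch, is a second measure.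

Do the bonds change together or one after the other? C1-O8 is half changed at 39% of the stretch of the path in which the bonds change, and C2-C5 is half changed at 60% of that stretch. As to the sequence, the blind forecast that C1-O8 would change before C2-C5 along the path holds: along the path C2-C5 lags behind C1-O8.

And the shape of the path? The forecast that the path would run in one stage holds: along the path the bonds change in one stage.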